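`C[Si](C)(C)/[C:7]([C:9](F)=[CH2:5])=[CH:6]/[CH3:3]`

Start with what sits on the carbons that matter. C7 carries the trimethylsilyl group and is joined to both C6 and C9. C9 carries the fluorine and has the methylene carbon C5 at its far side. C6 has a hydrogen of its own and the methyl carbon C3, and on that methyl sits H3, the hydrogen to watch. As drawn, the reaction is `C[Si](C)(C)/[C:7]([C:9](F)=[CH2:5])=[CH:6]/[CH3:3]>>C[Si](C)(C)/[C:7](=[C:9](\F)[CH3:5])[CH:6]=[CH2:3]`. As drawn, from left to right, this step is a [1,5]-sigmatropic hydrogen shift.

The drawing demands that H3-C5 forms and H3-C3 breaks. The double bonds have to move as well: C3-C6 rises to a double bond and C7-C9 rises to a double bond, whereas C6-C7 drops to a single bond and C9-C5 drops to a single bond. C3 goes from a methyl to a methylene end, and C5 goes from a methylene end to a methyl.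

From these structures the forecaster reasoned that the two bonds to H3 would change in concert, with neither leading. The forecaster expected a central transition state, with the hydrogen roughly midway between C3 and C5. The forecaster reasoned that the hydrogen transfer would coincide with the shift of the double bonds, and it expected a single stage through one transition state. The forecaster thought the fluorine and the silicon group might lower the barrier slightly.

Now to the calculation. The setting, unless another is named: electronic energy, B3LYP-D3(BJ)/def2-SVP, the gas phase, with a barrier measured from the minimum at the reactant end of the path. The bond orders are of Wiberg's kind, in the IAO basis.

Watch H3 between its two carbons, C5 and C3: the point at 26% of the stretch of the path in which the bonds change has an electronic energy at B3LYP-D3(BJ)/def2-SVP in the gas phase of 23.1 kcal/mol above the minimum at the reactant end of the path, with 1.79 Å for H3-C5 (bond order 0.13), 1.14 Å for H3-C3 (0.81).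

Where on the stretch does the transition state lie? The transition state is reached at 49% of the stretch of the path in which the bonds change. The blind forecast that the transition state would be central holds: early or late is judged here by the bond orders: on average the two forming and breaking bonds have come 50% of their way at the transition state (early under 40%, late over 60%), which makes it central; the place on the way, in per cent of the stretch, is a second measure.

Which of the two bonds to H3 moves sooner? The blind forecast that the two bonds would change together along the path holds: along the path H3-C3 and H3-C5 change together. H3-C3 has made half of its change by 48% of the stretch of the path in which the bonds change, and H3-C5 has made half of its change by 50% of that stretch.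

How high is the barrier? The calculation gives a barrier that comes to 37.6 kcal/mol above the minimum at the reactant end of the path, in electronic energy at ωB97M-V/def2-TZVP//B3LYP-D3(BJ)/def2-SVP in the gas phase. Beside it stands a barrier that comes to 33.5 kcal/mol above the minimum at the reactant end of the path, in electronic energy at B3LYP-D3(BJ)/def2-SVP in the gas phase. The blind forecast of 34.0 kcal/mol for the barrier in electronic energy above the minimum at the reactant end of the path at B3LYP-D3(BJ)/def2-SVP in the gas phase was 0.5 kcal/mol too high, which counts as a hit.

The blind forecast that the path would run in one stage holds: the path has a single stage.

Then comes H3 once more, between C5 and C3: the point at 96% of the stretch of the path in which the bonds change has an electronic energy at B3LYP-D3(BJ)/def2-SVP in the gas phase of 13.4 kcal/mol above the minimum at the reactant end of the path, with 1.11 Å for H3-C5 (bond order 0.89), 2.03 Å for H3-C3 (0.05).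

The point at 96% of that stretch is not the path's end: its energy stands 14.6 kcal/mol above the minimum at the product end of the path. The step as a whole comes with a -1.2 kcal/mol reaction energy between the minima at the two ends of the path, in electronic energy at B3LYP-D3(BJ)/def2-SVP in the gas phase.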